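Groups at the reacting atoms, read straight off `CO[C:2]1=[CH:7][CH:3]=[CH:5]CC1.CC(=O)[C:6]#[C:1]C(F)(F)F>>CO[C@@:2]12CC[C@@H:5]([CH:3]=[CH:7]1)[C:6](C(C)=O)=[C:1]2C(F)(F)F`: in the six-membered ring molecule, C2 carries a methoxy group and C5 a hydrogen, and a ring methylene sits next to each of them; on the alkyne, C6 carries an acetyl group and C1 a trifluoromethyl group. As drawn, from left to right, this step is a Diels-Alder reaction with an alkyne as the dienophile. Turning an acyl group about its bond to the alkyne carbon can give more than one saddle point, and only one of them is given here, so its barrier is not shown to be the lowest; in a check of twelve reactions of ester and ketone alkynes (b3lyp-d3bj with def2-svp, three starts each, one group turned) two or three were found, the next about as high as the lowest on ten. The ring molecule is a cyclohexadiene: the double bonds C2-C7 and C3-C5 are joined through C7-C3, and the two methylene carbons close the ring between C5 and C2. The alkyne is a ketone, and C1-C6 is its triple bond, with a hydrogen on neither carbon. Two bonds form. C2-C1 joins the methoxy carbon to the carbon with the trifluoromethyl group, and C5-C6 joins the hydrogen-bearing end of the diene to the carbon with the acetyl group. C2-C7 drops to a single bond, C3-C5 drops to a single bond, and C7-C3 rises to a double bond. C1-C6 goes from a triple bond to a double bond. New in the product is a bicyclic frame: three two-carbon bridges span C2 and C5, namely the methylene pair, C7-C3 and C1-C6. C2 is now a bridgehead bearing the methoxy group, C5 a bridgehead bearing its hydrogen, and C1 and C6 are the alkene carbons of the bridge with the two acyl-side substituents, trifluoromethyl and acetyl. Barriers from the separated molecules, in electronic energy, in the gas phase, on geometries optimised at B3LYP-D3(BJ)/def2-SVP. -0.6 kcal/mol: by so much this step's barrier moves from M06-2X/def2-TZVP, 12.9 kcal/mol, to ωB97M-V/def2-TZVP, 12.3 kcal/mol. The moves of 377 steps computed alike in its class have the median +0.2 kcal/mol; eight of ten moves range from -0.3 kcal/mol to +0.7 kcal/mol: this step lies under the lower end of that span. In the median the class hardly moves, by +0.2 kcal/mol: what matters is the allowance; the class's median added to the barrier at M06-2X/def2-TZVP estimates the barrier at ωB97M-V/def2-TZVP for a next step computed alike, 0.5 kcal/mol being the allowance: the sum lay that near in eight of ten or more of the steps counted. By themselves this step's two barriers differ by 0.6 kcal/mol; adding the median gives 13.1 kcal/mol and leaves 0.8 kcal/mol: outside the allowance; for this one step adding the median widens the miss. None of the 377 steps counted is this step.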